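Look at what sits around the reacting atoms. In `COc1cccc[n:1]1` N1 is a ring nitrogen, and the ring carbon next to it carries a methoxy group. In `[CH2:3]1[O:2][O:5]1` O2 and O5 are bonded to each other and each to the methylene carbon C3. That molecule is a three-membered ring. The whole step, as drawn, is `COc1cccc[n:1]1.[CH2:3]1[O:2][O:5]1>>COc1cccc[n+:1]1[O-:2].[CH2:3]=[O:5]`. The step drawn here, read from left to right, is an oxidation of a pyridine at nitrogen to its N-oxide by a dioxirane.

What has to change? N1-O2 forms, O2-O5 breaks, O2-C3 breaks, and O5-C3 rises to a double bond.

What would you expect from the structures alone? The forecaster pictured the lone pair of N1 attacking O2 of an aggressive oxidant. It argued that pyridines were weaker nucleophiles than tertiary amines, and it still expected the parent dioxirane to react readily. The forecaster reasoned that a weak oxygen-oxygen bond would give way to a strong carbonyl double bond and a nitrogen-oxygen bond stabilized by attraction between opposite charges. It concluded that the step would be strongly exothermic.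

So how high is the barrier? The setting, unless another is named: electronic energy, ωB97M-V/def2-TZVP//B3LYP-D3(BJ)/def2-SVP, the gas phase, with a barrier measured from the separated molecules. The calculation finds a 23.9 kcal/mol barrier at ωB97M-V/def2-TZVP//B3LYP-D3(BJ)/def2-SVP in the gas phase, in electronic energy, above the separated molecules. On that height, the blind forecast of 12.0 kcal/mol for the barrier in electronic energy above the separated molecules at ωB97M-V/def2-TZVP//B3LYP-D3(BJ)/def2-SVP in the gas phase was 11.9 kcal/mol too low.

Now ask where you start counting: from the separated molecules, or from the complex they form? The second choice gives a 27.9 kcal/mol barrier at ωB97M-V/def2-TZVP//B3LYP-D3(BJ)/def2-SVP in the gas phase, in electronic energy, above the complex of the two partners. The same question arises for the method that produced the geometries. Counted from the complex of the two partners the barrier in electronic energy at B3LYP-D3(BJ)/def2-SVP in the gas phase is 5.7 kcal/mol higher than counted from the separated molecules. The depth of the complex is no sharp number here: in a double-zeta basis close partners borrow each other's basis functions, and that lowers both the complex and the transition state by a few kcal/mol against the separated molecules.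

What happens if you keep the geometries and change the method? With the saddle point and the minima on both sides kept as optimised at B3LYP-D3(BJ)/def2-SVP, the barrier in electronic energy above the separated molecules in the gas phase comes to 11.7 kcal/mol at B3LYP-D3(BJ)/def2-SVP, 25.9 kcal/mol at M06-2X/6-31G(d), 21.2 kcal/mol at ωB97X-D/def2-SVP and 23.9 kcal/mol at ωB97M-V/def2-TZVP. Take the shifts one at a time: from B3LYP-D3(BJ)/def2-SVP to M06-2X/6-31G(d)//B3LYP-D3(BJ)/def2-SVP the barrier, counted from the separated molecules, rises by 14.2 kcal/mol; both barriers are in electronic energy in the gas phase. Next, from B3LYP-D3(BJ)/def2-SVP to ωB97X-D/def2-SVP//B3LYP-D3(BJ)/def2-SVP the barrier, counted from the separated molecules, rises by 9.5 kcal/mol; both barriers are in electronic energy in the gas phase.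

Where does the step lead? The path ends with a reaction energy of -20.0 kcal/mol at ωB97M-V/def2-TZVP//B3LYP-D3(BJ)/def2-SVP in the gas phase, in electronic energy, between the minima at the two ends of the path. The geometry's own method gives a reaction energy of -27.2 kcal/mol at B3LYP-D3(BJ)/def2-SVP in the gas phase, in electronic energy, between the minima at the two ends of the path. The two sides, taken apart, show a reaction energy of -17.9 kcal/mol at ωB97M-V/def2-TZVP//B3LYP-D3(BJ)/def2-SVP in the gas phase, in electronic energy, between the separate, relaxed molecules of the two sides. The blind forecast of -72.0 kcal/mol for the reaction energy in electronic energy between the separate, relaxed molecules of the two sides at ωB97M-V/def2-TZVP//B3LYP-D3(BJ)/def2-SVP in the gas phase was 54.1 kcal/mol too low.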